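A: Given `[nH]1nc2c([c:9]1[O-:4])c(C(=O)NCCCCC)ccc2.[CH3:1][Cl:3]>>[CH3:1][O:4][c:9]1c2c(cccc2C(=O)NCCCCC)n[nH]1.[Cl-:3]`, the forecaster pictured anionic O4 attacking C1 from behind, with chloride leaving on the opposite side.

B: What can we read off the drawing?

A: The change drawn is a substitution of halide by an aryloxide. O4 sits on C9, in a five-membered ring with two nitrogens. That ring is fused to a benzene ring, which carries an amide group with a pentyl chain. O4-C1 forms and C1-Cl3 breaks.

B: How did the forecaster rate O4 as a nucleophile?

A: The forecaster judged this oxygen much weaker than a localized alkoxide. It reasoned that the charge should spread into the ring system, toward the ring nitrogens and the fused benzene ring. It also thought the neighbouring amide nitrogen-hydrogen group should stabilize the reactant anion. That stabilization would have to be partly given up as charge moved to chlorine.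

B: Where did that leave the height?

A: The forecaster expected the saddle point to lie above the separate molecules in electronic energy. Joining two species into one should then add a further cost in free energy. Those two items would make up its figure for the barrier.

B: And the shape of the saddle point?

A: It reasoned that a stabilized oxygen anion traded for chloride should give a balanced saddle point. The forecaster expected C1-Cl3 to be stretched beyond its reactant length and O4-C1 to stay well above a normal ether length.

B: What stands against all this?

A: Geometries and energies stem from a neural network potential named OrbMol v2. Values are gas-phase free energy (1 atm, 298 K, low modes after Grimme), counted from the isolated molecules, where nothing else is named.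

B: How high is it, then?

A: The computation finds a barrier of 25.9 kcal/mol. The blind guess of 19.0 kcal/mol for the barrier turned out 6.9 kcal/mol too low. The barrier comes from a single starting conformer.

B: Now the saddle point itself. What do the bonds look like there?

A: GFN2-xTB supplied the Wiberg bond orders and the charges. The computed structure shows an O4-C1 bond order of 0.43 in the transition structure and a C1-Cl3 bond order of 0.42, beside a C9-O4 bond order of 1.22.

B: And the charge on each partner?

A: The substrate has given up charge at the transition state, and the chloromethane has taken up charge at the transition state.

B: What of the carbon-oxygen bond that forms?

A: The computed lengths are O4-C1 at 1.47 Å at the end of the path and O4-C1 at 1.91 Å in the transition structure. The guess of 1.95 Å for O4-C1 ended up 0.04 Å too long.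

B: And the carbon-chlorine bond that breaks?

A: In the calculation it stands at C1-Cl3 at 1.80 Å at the reactant end of the path and C1-Cl3 at 2.33 Å in the transition state. The guess of 2.13 Å for C1-Cl3 came out 0.20 Å too short. The potential was trained to match ωB97M-V in def2-TZVPD.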